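Start with what the drawing alone allows. The reactant `C[N:3]1[C:8](=O)[CH:7](C)[CH:2]1C` is a ring of four atoms: N3, C8, C7 and C2. N3 carries a methyl group. C8 is a carbonyl carbon and sits between N3 and C7. C7 and C2 each carry a methyl group and a hydrogen. The products are `C/[N:3]=[CH:2]\C` and `C[CH:7]=[C:8]=O`, so the ring falls into two pieces. C2-C7 breaks, and N3-C8 breaks. The two ring bonds that stay are C2-N3, which rises to a double bond, and C7-C8, which rises to a double bond. At the transition state the reacting atoms form a ring of four atoms.

That is all the drawing tells. What has to be known beyond it? How long is each of the two breaking bonds at a given place on the way, and what bond order is left in it? Where on the way does the transition state lie? Which of the two breaking bonds has come further there? How high is the barrier? Is there one stage or are there several?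

A bond order means nothing until its definition is fixed: charges are IAO charges and bond orders are Wiberg bond orders in the IAO basis. An energy means nothing until its reference is fixed, and here the level is B3LYP-D3(BJ)/def2-SVP in the gas phase and the energies are given in electronic energy, unless something else is named; a barrier is counted from the minimum at the reactant end of the path.

Begin with the shape of the whole route. In the calculation the path has a single stage.

Now walk along it and stop in the middle. The things to look at are the carbon-carbon bond opposite the carbonyl side of N3 and the amide bond across the ring from it. The computed path shows that at 50% of the stretch of the path in which the bonds change the electronic energy at B3LYP-D3(BJ)/def2-SVP in the gas phase is 62.1 kcal/mol above the minimum at the reactant end of the path, with C2-C7 at 2.37 Å (bond order 0.57), N3-C8 at 1.46 Å (0.91).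

The next thing to know is where the top of the path is. The answer of the calculation is that the transition state comes at 64% of the stretch of the path in which the bonds change. By a second yardstick, judged by how far the bond changes have come, the transition state is central. And the two breaking bonds at that place? There C2-C7 is further along than N3-C8 at the transition state.

A sceptic also asks for a marker for each bond on its own. For the carbon-carbon bond, C2-C7 is half changed at 54% of the stretch of the path in which the bonds change. For the amide bond, N3-C8 is half changed at 69% of that stretch.

Then look past the top, again at the same two distances and at what bond order remains in each. On the product side at 74% of the stretch of the path in which the bonds change the electronic energy at B3LYP-D3(BJ)/def2-SVP in the gas phase is 63.4 kcal/mol above the minimum at the reactant end of the path, with C2-C7 at 2.69 Å (bond order 0.07), N3-C8 at 1.79 Å (0.47).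

What remains is the height of the climb itself. The path has a barrier in electronic energy above the minimum at the reactant end of the path at B3LYP-D3(BJ)/def2-SVP in the gas phase that comes to 66.3 kcal/mol. One number from one method is thin ground, and a second one stands beside it: the same geometries yield a barrier in electronic energy above the minimum at the reactant end of the path at ωB97M-V/def2-TZVP//B3LYP-D3(BJ)/def2-SVP in the gas phase that comes to 70.6 kcal/mol.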